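`C[C:5](=O)/[C:2](N)=[CH:8]\[C:6](N)=O`

The ring of atoms in which the bonds change is, at the saddle point, a ring of four carbons, C5, C2, C8 and C6, in the reaction `C[C:5](=O)/[C:2](N)=[CH:8]\[C:6](N)=O>>C[C:5](=O)[C:6](N)=O.N[C:2]#[CH:8]`. The class of this step gathers steps that start from one molecule, drawn from a public data set and recomputed at one level, in each of which, as here, a carbon-carbon bond forms, two carbon-carbon bonds break and a carbon-carbon double bond becomes a triple bond. In the steps of one class the same bonds change and the same ones share an atom; the members have at most 10 non-hydrogen atoms.

The reactant `C[C:5](=O)/[C:2](N)=[CH:8]\[C:6](N)=O` is an open chain of five carbons, with a methyl group at one end and a primary amide at the other. C5 is a ketone carbon: it bears the methyl group and a doubly bonded oxygen, and its remaining link is to C2. C2 bears an amino group and stands in the double bond to C8. C8 bears one hydrogen and its link to C6. C6 is the amide carbon, with a doubly bonded oxygen and a second amino group. The drawing places C5 and C6 cis across the C2-C8 double bond. Two bonds of the chain break, C6-C8 and C5-C2. C6-C5 forms between the two carbonyl carbons, which in the reactant have C2 and C8 between them, and C2-C8 rises to a triple bond. One molecule gives two. New in `CC(=O)C(N)=O` is the direct link between the ketone carbon and the amide carbon; new in `[CH:8]#[C:2]N` is a triple bond, with the amino group on C2 and the hydrogen on C8.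

B3LYP-D3(BJ)/def2-SVP for energies, geometries and harmonic frequencies alike, an ideal gas at 298.15 K and 1 atm; in this class one molecule passes through the saddle point, and barriers count from the minimum at the reactant end of the path. A free energy of activation holds more than the electronic barrier: the changes in zero-point energy and thermal enthalpy, and the entropy change times minus the temperature. For this step the calculation gives 98.6 kcal/mol in electronic energy and 98.4 kcal/mol in free energy: its correction is -0.2 kcal/mol. 52 steps of the class are counted: their median correction is -3.0 kcal/mol, and four of five run from -4.0 kcal/mol to -2.1 kcal/mol; this step's correction lies over that range. On a further step of the class take 3.0 kcal/mol off the electronic barrier and keep a margin of 1.0 kcal/mol: that held in at least four of five counted steps. Here: 95.6 kcal/mol with the median correction, 98.4 kcal/mol by the calculation: 2.8 kcal/mol apart, outside the margin.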